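`[N-:6]=[N+:3]=[O:8].C/[CH:5]=[CH:7]\CC#N>>C[C@@H:5]1[N:6]=[N:3][O:8][C@@H:7]1CC#N`

`[N-:6]=[N+:3]=[O:8].CCC/[CH:7]=[CH:5]\C>>CCC[C@@H:7]1[O:8][N:3]=[N:6][C@@H:5]1C`

Read from left to right, both reactions drawn here are of one class: each is a 1,3-dipolar cycloaddition of nitrous oxide to an alkene.

Same in both: nitrous oxide, a three-atom chain of N6, N3 and O8 with N3 in the centre, adds across the double bond between C5 and C7 of an alkene, and C5 carries a methyl group. O8-C7 forms and N6-C5 forms. C7-C5 drops to a single bond, and O8-N3 drops to a single bond as well. No bond is drawn as breaking. The one change sits on C7: the cyanomethyl member has a methylene there carrying a cyano group, and the propyl member has an unbranched chain of three carbons. That group is attached directly to a reacting atom: C7 is one end of the new bond O8-C7. Each product is a five-membered ring running C5, N6, N3, O8, C7 and back to C5, with a double bond between N6 and N3.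

One set of geometries, from B3LYP-D3(BJ)/def2-SVP, serves both levels; the two barriers have the same kind of zero: the separated molecules; all barriers here are electronic energies in the gas phase; gaps of 1.0 kcal/mol or less are left uncalled.

At B3LYP-D3(BJ)/def2-SVP, the cyanomethyl member has a barrier of 23.3 kcal/mol and the propyl member one of 22.3 kcal/mol; the gap, 1.0 kcal/mol, is too close to call.

At B3LYP-D3(BJ)/def2-TZVP the calculation gives 26.6 kcal/mol for the cyanomethyl member and 25.4 kcal/mol for the propyl member: the two lie 1.2 kcal/mol apart, and the propyl member has the lower barrier.

The barriers move by +3.3 kcal/mol for the cyanomethyl member and by +3.1 kcal/mol for the propyl member between B3LYP-D3(BJ)/def2-SVP and B3LYP-D3(BJ)/def2-TZVP; the gap, the propyl member's barrier less the cyanomethyl member's, goes from -1.0 kcal/mol to -1.2 kcal/mol: a move of 0.2 kcal/mol.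

Over 214 counted pairs, made of 201 reactions of this class, a gap moves by 0.2 kcal/mol in the median where a barrier moves by 3.3 kcal/mol (sizes alone), and by 0.5 kcal/mol or less in eight pairs of ten; the order that is called at B3LYP-D3(BJ)/def2-SVP, in 120 pairs, stands at B3LYP-D3(BJ)/def2-TZVP in 111, is turned round in none and is too close to call in 9; this pair is among those counted.

For a further pair of this class, the gap at B3LYP-D3(BJ)/def2-SVP carries over to B3LYP-D3(BJ)/def2-TZVP as it is, within 0.5 kcal/mol in eight cases of ten; a single barrier is another matter: its median move, 3.3 kcal/mol, is at least twice the gap's, 0.2 kcal/mol; these numbers are on the change of level alone, not on how true either level is.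

With 0.2 kcal/mol, the move of this pair's gap lies within the allowance of 0.5 kcal/mol; at B3LYP-D3(BJ)/def2-SVP the two are too close to call; at B3LYP-D3(BJ)/def2-TZVP the propyl member has the lower barrier.

How often such an estimate holds was counted on some computed cases of the class; for further cases it may hold less often.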